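Let us start with what all four paths share. On the board we have the diene `Br/[CH:1]=[CH:8]/[CH:5]=[CH2:3]` with its bromine on C1, and the alkene `N#CCOC(=O)[CH:4]=[CH2:2]` with its ester group on C4. Whichever way the two meet, C3 and C1 each take a new bond to the alkene. C3-C5 and C8-C1 drop to single bonds, C4-C2 drops to a single bond, and C5-C8 rises to a double bond. In every case the reacting atoms form a ring of six atoms at the transition state, and the ester carbonyl group is s-cis to the reacting C4-C2 double bond.

The fork lies in which ends meet. If C3 bonds to C4 and C1 bonds to C2, we write `Br/[CH:1]=[CH:8]/[CH:5]=[CH2:3].N#CCOC(=O)[CH:4]=[CH2:2]>>N#CCOC(=O)[C@@H:4]1[CH2:3][CH:5]=[CH:8][C@@H:1](Br)[CH2:2]1`. The new bonds are then C3-C4 and C1-C2, and C2 stands between the carbon bearing the bromine and the carbon bearing the ester group. That is the meta pairing. If C3 bonds to C2 and C1 bonds to C4, the new bonds are C3-C2 and C1-C4, and the two substituted carbons end up bonded to each other, as in `N#CCOC(=O)[C@H]1CCC=C[C@H]1Br`. That is the ortho pairing. Each pairing comes in an exo and an endo form with the same bonds, which gives us four names: exo meta, endo ortho, exo ortho, endo meta.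

What is open? How far has each new bond come at each transition state? How high is each barrier? Does the pairing separate the paths, or the exo and endo forms?

A word on our terms: by bond order is meant the Wiberg bond order in the IAO basis, by charge the IAO charge, at B3LYP-D3(BJ)/def2-SVP. For the heights, barriers are counted from the separated molecules; unless something else is named they are given in electronic energy, in the gas phase, at ωB97M-V/def2-TZVP//B3LYP-D3(BJ)/def2-SVP.

Take the exo meta path. The optimised structure has lengths of 2.41 Å for C3-C4 and 2.11 Å for C1-C2 at the transition state of the exo meta path. That saddle point comes with a barrier on the exo meta path of 16.0 kcal/mol in electronic energy above the separated molecules at ωB97M-V/def2-TZVP//B3LYP-D3(BJ)/def2-SVP in the gas phase.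

Now the endo ortho path, with the other pairing of ends. In the calculation its saddle point has lengths of 2.04 Å for C3-C2 and 2.53 Å for C1-C4 at the transition state of the endo ortho path. That structure comes with a barrier on the endo ortho path of 14.4 kcal/mol in electronic energy above the separated molecules at ωB97M-V/def2-TZVP//B3LYP-D3(BJ)/def2-SVP in the gas phase.

The exo ortho path keeps this pairing, and here we find lengths of 2.04 Å for C3-C2 and 2.55 Å for C1-C4 at the transition state of the exo ortho path. Next comes a barrier on the exo ortho path of 15.6 kcal/mol in electronic energy above the separated molecules at ωB97M-V/def2-TZVP//B3LYP-D3(BJ)/def2-SVP in the gas phase.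

Then the endo meta path. The computed structure shows lengths of 2.40 Å for C3-C4 and 2.11 Å for C1-C2 at the transition state of the endo meta path. For this one we have a barrier on the endo meta path of 14.8 kcal/mol in electronic energy above the separated molecules at ωB97M-V/def2-TZVP//B3LYP-D3(BJ)/def2-SVP in the gas phase.

Let us put the two endo paths side by side. The barrier in electronic energy above the separated molecules at ωB97M-V/def2-TZVP//B3LYP-D3(BJ)/def2-SVP in the gas phase of the endo ortho path and that of the endo meta path lie 0.4 kcal/mol apart, which counts as about the same. The endo ortho path and the endo meta path lie too close to name a winner.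

What do the exo and endo forms do within each pairing? On the ortho side, the barrier in electronic energy above the separated molecules at ωB97M-V/def2-TZVP//B3LYP-D3(BJ)/def2-SVP in the gas phase on the exo ortho path, 15.6 kcal/mol, is higher than that on the endo ortho path, 14.4 kcal/mol. On the meta side, the barrier in electronic energy above the separated molecules at ωB97M-V/def2-TZVP//B3LYP-D3(BJ)/def2-SVP in the gas phase on the exo meta path, 16.0 kcal/mol, is higher than that on the endo meta path, 14.8 kcal/mol. And across the pairings? The barrier in electronic energy above the separated molecules at ωB97M-V/def2-TZVP//B3LYP-D3(BJ)/def2-SVP in the gas phase on the endo meta path, 14.8 kcal/mol, and that on the exo ortho path, 15.6 kcal/mol, are about the same. Over the four paths we have a range of 1.6 kcal/mol between the lowest and the highest value of the barrier in electronic energy above the separated molecules at ωB97M-V/def2-TZVP//B3LYP-D3(BJ)/def2-SVP in the gas phase in the series.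

On the ortho paths, which of the two new bonds has come further? At the transition state of the exo ortho path, C3-C2 is further along than C1-C4, and at the transition state of the endo ortho path, C3-C2 is further along than C1-C4. Where do the saddle points stand along the way? The transition state is early in all four paths.

And the products? In rising order of the reaction energy in electronic energy between the separate, relaxed molecules of the two sides at ωB97M-V/def2-TZVP//B3LYP-D3(BJ)/def2-SVP in the gas phase: the exo meta path, -49.8 kcal/mol, and the endo meta path, -49.3 kcal/mol, and the endo ortho path, -49.0 kcal/mol, and the exo ortho path, -48.9 kcal/mol, about the same.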